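`[N:6]1(CCCC1)[CH:5]1[CH2:7][CH2:4][N:9]([CH2:1][CH2:3]1)[C:8]([C@H:2]1N(C[C@H](OC)C1)C(NCc1ccc(cc1Cl)C(=O)N1CCCCc2sccc21)=O)=S`

I start with the rings. A pyrrolidine carries a methoxy group, and its ring nitrogen sits in a urea. From that urea a methylene leads to a benzene with a chlorine on it. The benzene holds an amide carbonyl, and that carbonyl runs into an azepine fused to a thiophene. I go back to the first pyrrolidine. Its carbon C2 bonds to the thiocarbonyl carbon C8, and C8-N9 leads into a piperidine. A second pyrrolidine hangs from that piperidine through C5-N6. Here is the whole molecule. `[N:6]1(CCCC1)[CH:5]1[CH2:7][CH2:4][N:9]([CH2:1][CH2:3]1)[C:8]([C@H:2]1N(C[C@H](OC)C1)C(NCc1ccc(cc1Cl)C(=O)N1CCCCc2sccc21)=O)=S` I mark the moving part: the ring C1-C3-C5-C7-C4-N9. The motion is a piperidine ring passing out of its chair. I note that C5 sits opposite N9 across the ring. In the chair, N6 on C5 is axial. I want to name my tool now. The energies and geometries were taken from a neural network potential named OrbMol v2.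

The forecaster, with only the drawing and the motion in hand, saw that N9 belonged to a thioamide and took it to be almost flat and strongly conjugated with C8. That flat centre, the forecaster reasoned, already relieved part of the torsional strain and flattened the chair around N9, so the ring ought to leave the chair somewhat more easily than cyclohexane, the chosen reference. The forecaster then turned to the start itself, where the axial pyrrolidine on C5 pushed against axial hydrogens on the ring and lifted the chair. Those contacts eased as C5 moved, and in the twist-boat the pyrrolidine could sit pseudo-equatorial, which pulled both barrier and reaction energy down against an equatorial start. The sulfur and the substituted pyrrolidine beside it pressed on C1 and C4, yet these were plain methylenes, and the thioamide plane was judged to stay roughly intact with only mild distortion at N9. The distant aromatic parts counted as spectators, with gas-phase folding as a source of small noise. The forecaster therefore settled on a barrier somewhat under that of cyclohexane and a twist-boat somewhat under its reference as well.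

Now I open the calculation. The potential approximates ωB97M-V/def2-TZVPD. I look at the geometry first. The ring sets out as a chair and ends as a twist-boat. The ring's puckering amplitude moves from 0.60 Å through 0.68 Å at the saddle to 0.81 Å. The sum of the three bond angles at N9 is about 355° in the chair, 359° at the saddle point and about 355° in the twist-boat. The twist about C8-N9 (zero when flat) is about 0° at the saddle point. Gas-phase electronic energy is meant, counted from the first minimum. From the chair I read a barrier of 11.3 kcal/mol. The path started from a single starting conformer. The guess for the barrier, 9.0 kcal/mol, lay 2.3 kcal/mol too low. The step ends 2.5 kcal/mol above its start. The guess for end minus start, 3.5 kcal/mol, turned out 1.0 kcal/mol too high. The twist-boat then faces a barrier of 8.8 kcal/mol for the way back. A chair with an axial group need not be the lower of the ring's two chairs. I stop at the end of this step. This is the first leg of a ring inversion; the way on to the other chair was not computed.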